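`C=[C:9]1N(C)[CH:6]1[N:5]=[C:1]=N`

The reacting atoms carry a methylene group on C9 and a carbodiimide group on C6: `C=[C:9]1N(C)[CH:6]1[N:5]=[C:1]=N>>[H]/N=[C:1]1\[N:5]=[CH:6]N(C)[C:9]1=C`. This step is classed by the bonds that change in it: a carbon-carbon bond forms, a carbon-carbon bond breaks, a carbon-nitrogen single bond becomes a double bond and a carbon-nitrogen double bond becomes a single bond; the other members are steps that start from one molecule, taken from two public data sets and computed anew, that share this pattern. For the class it counts which bonds change and which of them share an atom, nothing else in the molecule; no member has more than 10 non-hydrogen atoms.

What is the starting molecule? Its core is a three-membered ring of C9, C6 and a nitrogen that carries a methyl group. C9 bears the methylene group through an exocyclic double bond. C6 bears one hydrogen and N5. N5 is double-bonded to C1, and C1 is double-bonded to a terminal nitrogen that carries one hydrogen.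

Which bonds change, and between which atoms? C9-C6 breaks, and the three-membered ring opens. C1-C9 forms, joining the central carbon of the carbodiimide group to the carbon that bears the methylene group. C6-N5 rises to a double bond. C1-N5 drops to a single bond. At the transition state, C1, N5, C6 and C9 form a ring of four atoms.

What is new in the product? It has a five-membered ring of C1, N5, C6, the methylated nitrogen and C9. C1 now bears the terminal nitrogen as an exocyclic imine group.

The two barriers are taken from the minimum at the reactant end of the path; one level serves throughout, B3LYP-D3(BJ)/def2-SVP in the gas phase, for geometries and harmonic frequencies too; in this class one molecule passes through the saddle point. The zero-point energy is the vibrational energy left at absolute zero; the saddle point's share less the starting point's is added to the electronic barrier. With zero-point energy the barrier of this step reads 53.9 kcal/mol, in electronic energy 55.4 kcal/mol: they differ by the correction, -1.5 kcal/mol. The class is counted over 139 steps: their median correction is -2.6 kcal/mol, and four in five of them fall between -3.7 kcal/mol and -1.7 kcal/mol; the step told here lies over that range. An estimate for a further step of the class: its electronic barrier with 2.6 kcal/mol taken off, give or take 1.1 kcal/mol; at least four counted steps in five bear that out. Here: 52.8 kcal/mol with the median correction, 53.9 kcal/mol by the calculation: 1.1 kcal/mol apart, inside the margin; the margin is the longer of that range's two sides from the median, so a step beyond the end nearer the median can still lie inside it.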